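At the reactant end of the path, no new bond exists yet and both partners still look as drawn: the nitrone `C=[N+]([O-])C1CC1` and the imine `CC/C=N/C`. The whole step, with the reacting atoms labelled, is `C1CC1[N+:7](=[CH2:1])[O-:8].CC/[CH:9]=[N:6]/C>>CC[C@@H:9]1[CH2:1][N:7](C2CC2)[O:8][N:6]1C`. As drawn, from left to right, this step is a 1,3-dipolar cycloaddition of a nitrone to an imine. This way round is one of two ways in which these two partners could add; calculation alone does not settle which way such partners take in an experiment.

I read this the way I read any scheme on a whiteboard. In the nitrone, N7 carries the cyclopropyl ring and the formal plus charge; it is double-bonded to the methylene carbon C1 and single-bonded to O8, which carries the formal minus charge. In the imine, C9 carries the ethyl group and a hydrogen, N6 carries the methyl group, and the two are joined by a double bond. On the nitrone side the atoms that react are C1, N7 and O8, and on the imine side C9 and N6.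

Now compare the two sides of the arrow. C1-C9 forms, and O8-N6 forms. C1-N7 drops to a single bond, and C9-N6 drops to a single bond. The formal charges on N7 and O8 are gone in the drawing of the product. The product as drawn holds a five-membered ring. The cyclopropyl ring stays on N7, the ethyl group stays on C9 and the methyl group stays on N6.

The drawing names the bonds to watch. It leaves open how high the path climbs and where its top lies. Two conventions come in here. Energies are given in electronic energy at B3LYP-D3(BJ)/def2-SVP in the gas phase and a barrier is counted from the complex of the two partners, unless something else is named. The bond orders are of Wiberg's kind, in the IAO basis.

The atoms to watch are C1 and C9, and O8 and N6: once 3% of the stretch of the path in which the bonds change lies behind, the electronic energy at B3LYP-D3(BJ)/def2-SVP in the gas phase has come to 7.0 kcal/mol above the complex of the two partners; C1-C9 measures 2.60 Å (bond order 0.06), O8-N6 measures 2.57 Å (0.04). The path runs in one stage.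

Where does the transition state lie? The transition state lies at 52% of the stretch of the path in which the bonds change. How high does the path stand there? The climb comes out as a barrier of 22.2 kcal/mol at B3LYP-D3(BJ)/def2-SVP in the gas phase, in electronic energy, above the complex of the two partners. Next to it, the calculation also has a barrier of 27.0 kcal/mol at ωB97M-V/def2-TZVP//B3LYP-D3(BJ)/def2-SVP in the gas phase, in electronic energy, above the complex of the two partners. In the calculation the transition state is endo: the ethyl group on C9, the partner imine's carbon, points to the side of the dipole's middle atom, N7.

How far have the two forming bonds changed at the transition state? At the transition state the two forming bonds stand, on average, at 47% of their change in bond order; under 40% counts as early and over 60% as late, so it is central; the per cent of the stretch measures something else, the place on the way.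

Then the same four atoms come up again, C1, C9, O8 and N6: once 76% of the stretch of the path in which the bonds change lies behind, the electronic energy at B3LYP-D3(BJ)/def2-SVP in the gas phase has come to 18.6 kcal/mol above the complex of the two partners; C1-C9 measures 1.63 Å (bond order 0.85), O8-N6 measures 1.97 Å (0.54). The path goes on beyond the point at 76% of that stretch: the energy there is still 6.9 kcal/mol above the minimum at the product end of the path. The calculation finds an 11.7 kcal/mol reaction energy at B3LYP-D3(BJ)/def2-SVP in the gas phase, in electronic energy, between the minima at the two ends of the path.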